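Trust nothing that the drawing has not earned, and start at the reactant end of the path, with the structures alone. The step is drawn as `CCC[C:7](CCC)=[O+:1][O-:6].[NH3:3]>>CCC[C:7](CCC)([O:1][OH:6])[NH2:3]`. The step drawn here, read from left to right, is an addition of an N-H bond across a carbonyl oxide.

At the reactant end, `CCC[C:7](CCC)=[O+:1][O-:6]` has a central carbon, C7, carrying two propyl chains and doubly bonded to O1. O1 bears a formal positive charge and is joined to O6, which bears a formal negative charge. Beside it stands `[NH3:3]`, whose nitrogen N3 carries three hydrogens, one of them named H3. The right side of the drawing is `CCC[C:7]([NH2:3])(CCC)[O:1][OH:6]`: C7 now holds N3 and O1, O1 holds O6, and O6 holds the former H3. The propyl chains stay where they are in the drawing. Two bonds form, C7-N3 and O6-H3. One breaks, N3-H3. C7-O1 drops to a single bond.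

Those are the claims of the drawing. Three things stay open: where the transition state lies, how high it stands, and whether the two bonds to the migrating hydrogen change together or in turn. Two conventions, stated once, govern every number from here on. Bond orders are Wiberg bond orders in the IAO basis and charges are IAO charges. What follows is electronic energy at B3LYP-D3(BJ)/def2-SVP in the gas phase, with each barrier counted from the complex of the two partners, wherever nothing else is named.

How far apart are C7 and N3, and O6 and H3, at a point on the climb? The point at 24% of the stretch of the path in which the bonds change has an electronic energy at B3LYP-D3(BJ)/def2-SVP in the gas phase of 4.9 kcal/mol above the complex of the two partners, with 2.18 Å for C7-N3 (bond order 0.25), 1.88 Å for O6-H3 (0.10), 1.04 Å for N3-H3 (0.82).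

Where does the transition state lie? The transition state is reached at 40% of the stretch of the path in which the bonds change. How high does it stand? The calculation gives a barrier of 5.6 kcal/mol above the complex of the two partners, in electronic energy at B3LYP-D3(BJ)/def2-SVP in the gas phase. A second check comes to a barrier of 6.1 kcal/mol above the complex of the two partners, in electronic energy at ωB97M-V/def2-TZVP//B3LYP-D3(BJ)/def2-SVP in the gas phase.

At that transition state, which has come further, C7-N3 or O6-H3? At the transition state, C7-N3 is further along than O6-H3. And how does N3-H3 compare with C7-N3? At the transition state, N3-H3 is less advanced than C7-N3. How far have the three drawn bonds come by then? The three forming and breaking bonds have made 22% of their change in bond order at the transition state, on average: by that measure (under 40% early, over 60% late) it is early; where it lies on the way, in per cent of the stretch, is another measure.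

What do C7, N3, O6 and H3 show past the transition state? The point at 49% of the stretch of the path in which the bonds change has an electronic energy at B3LYP-D3(BJ)/def2-SVP in the gas phase of 5.2 kcal/mol above the complex of the two partners, with 1.93 Å for C7-N3 (bond order 0.49), 1.67 Å for O6-H3 (0.18), 1.08 Å for N3-H3 (0.73). From the point at 49% of that stretch the energy has 36.2 kcal/mol yet to fall to the minimum at the product end of the path. Across the whole step, the calculation arrives at a reaction energy that comes to -31.0 kcal/mol between the minima at the two ends of the path, in electronic energy at B3LYP-D3(BJ)/def2-SVP in the gas phase.

Do O6-H3 and N3-H3 change one after the other, or in the same stretch? Along the path O6-H3 and N3-H3 change together.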